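`C[C@@H:1]1[CH:3]=[C:8](C(F)(F)F)[CH2:7][C:9](=O)[O:4]1`

A methyl group on C1 and a trifluoromethyl group on C8 are the two carbon substituents at the reacting atoms of `C[C@@H:1]1[CH:3]=[C:8](C(F)(F)F)[CH2:7][C:9](=O)[O:4]1>>C/[CH:1]=[CH:3]\[C:8](C(F)(F)F)=[CH2:7].O=[C:9]=[O:4]`. The step drawn here, read from left to right, is a retro-hetero-Diels-Alder loss of carbon dioxide from a 3,6-dihydro-2-pyranone to a diene.

The reactant `C[C@@H:1]1[CH:3]=[C:8](C(F)(F)F)[CH2:7][C:9](=O)[O:4]1` is a six-membered ring that runs C1, C3, C8, C7, C9, O4 and back to C1. C1 is a stereocentre: it carries the methyl group and one hydrogen, and it joins the ring oxygen O4 to the alkene carbon C3. C3 carries one hydrogen and is double-bonded to C8. C7 is a ring methylene group between C8 and the carbonyl carbon C9. C9 bears an exocyclic carbonyl oxygen and is singly bonded to O4, so the ester group lies within the ring.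

Two bonds break in this step: C7-C9, between the methylene carbon and the carbonyl carbon, and C1-O4, between the methyl-bearing carbon and the ring oxygen. No bond forms between atoms that are apart in the reactant; each remaining change is a change of order. O4-C9 rises to a double bond. C9 and its two oxygens leave as carbon dioxide, `O=C=O`. The four ring carbons C1, C3, C8 and C7 stay joined as an open chain. C8-C3 drops to a single bond, while C7-C8 and C3-C1 each rise to a double bond. The new diene is `[CH2:7]=[C:8](/[CH:3]=[CH:1]\C)C(F)(F)F`. In it, C1 bears the methyl group and one hydrogen, and C8 bears the trifluoromethyl group beside its methylene end C7.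

Both barriers are electronic energies in the gas phase, counted from the reactant at its lowest located minimum, on geometries from B3LYP-D3(BJ)/def2-SVP. Between B3LYP-D3(BJ)/def2-SVP and B3LYP-D3(BJ)/def2-TZVP this step's barrier moves by -2.5 kcal/mol: from 45.9 kcal/mol to 43.4 kcal/mol. For that change the class's median is -2.9 kcal/mol over 476 steps computed alike; eight of ten lie between -3.5 kcal/mol and -2.3 kcal/mol; this step lies inside that span. A next step of this class computed alike: its barrier at B3LYP-D3(BJ)/def2-SVP plus the class's median, give or take 0.6 kcal/mol, is what to expect at B3LYP-D3(BJ)/def2-TZVP: it held in eight of ten or more of these steps. Held against this step: the sum, 43.0 kcal/mol, lies 0.4 kcal/mol from the barrier at B3LYP-D3(BJ)/def2-TZVP, 43.4 kcal/mol: inside the allowance. On the same geometries the more reliable ωB97M-V/def2-TZVP gives this step a barrier of 52.7 kcal/mol.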